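What sits on the reacting atoms? In `CC(C)/[CH:7]=[S+:2]/[O-:8]` an isopropyl group stands on C7, and C7 is joined to S2, which bears O8. In `O=C(C(F)(F)F)[CH:9]=[CH2:1]` a trifluoroacetyl group stands on C9, and C1 is a bare methylene end. The drawn product is `CC(C)[C@H:7]1[S:2][O:8][CH2:1][C@@H:9]1C(=O)C(F)(F)F`.

The step drawn here, read from left to right, is a 1,3-dipolar cycloaddition of a sulfine (a thiocarbonyl oxide) to an alkene.

Two bonds form, C7-C9 and O8-C1, so a ring of five atoms closes. C7-S2 drops to a single bond, and C9-C1 drops to a single bond too.

What can be said before any energy is known? The forecaster reasoned that two sigma bonds would replace two pi bonds. It thought that the carbon-sulfur pi bond of a charge-separated partner would be weak. It concluded that the reaction should run downhill. The forecaster argued that a good orbital match should pull the barrier down. It expected the loss of translational freedom to push the barrier back up.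

A sceptic wants the terms settled before the first number. Unless something else is named, an energy here is an electronic energy at ωB97M-V/def2-TZVP on geometries from B3LYP-D3(BJ)/def2-SVP in the gas phase, and a barrier is counted from the separated molecules. The transition state computed for this step is the exo one.

How high, then, is the saddle point? The calculation finds a 14.5 kcal/mol barrier in electronic energy above the separated molecules at ωB97M-V/def2-TZVP//B3LYP-D3(BJ)/def2-SVP in the gas phase. On that height, the blind forecast of 13.0 kcal/mol for the barrier in electronic energy above the separated molecules at ωB97M-V/def2-TZVP//B3LYP-D3(BJ)/def2-SVP in the gas phase came out 1.5 kcal/mol too low, which counts as a hit.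

Is that bare figure the whole story of the climb? Zero-point energy is the vibrational energy that a molecule keeps even at absolute zero. Once it is counted, the climb comes out as a 16.2 kcal/mol barrier in electronic energy with zero-point energy above the separated molecules at ωB97M-V/def2-TZVP//B3LYP-D3(BJ)/def2-SVP in the gas phase.

Enthalpy is the next thing to ask for, and here stands a 15.5 kcal/mol barrier in enthalpy above the separated molecules at ωB97M-V/def2-TZVP//B3LYP-D3(BJ)/def2-SVP in the gas phase.

Then free energy has to be examined. Going from electronic energy to free energy (harmonic, 1 atm) at B3LYP-D3(BJ)/def2-SVP in the gas phase raises the barrier, counted from the separated molecules, by 15.7 kcal/mol. The barrier itself stands as a 30.2 kcal/mol barrier in free energy (harmonic, 1 atm) above the separated molecules at ωB97M-V/def2-TZVP//B3LYP-D3(BJ)/def2-SVP in the gas phase.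

How much hangs on the low modes? Their treatment brings a 30.8 kcal/mol barrier in free energy (low modes after Grimme, 1 atm) above the separated molecules at ωB97M-V/def2-TZVP//B3LYP-D3(BJ)/def2-SVP in the gas phase.

One question remains, the standard state. Here the calculation places a 28.3 kcal/mol barrier in free energy (harmonic, 1 M) above the separated molecules at ωB97M-V/def2-TZVP//B3LYP-D3(BJ)/def2-SVP in the gas phase. With the low modes treated in the same way, the climb reaches a 28.9 kcal/mol barrier in free energy (low modes after Grimme, 1 M) above the separated molecules at ωB97M-V/def2-TZVP//B3LYP-D3(BJ)/def2-SVP in the gas phase.

Where does the step lead? The step ends with a reaction energy in electronic energy between the separate, relaxed molecules of the two sides at ωB97M-V/def2-TZVP//B3LYP-D3(BJ)/def2-SVP in the gas phase that comes to -34.3 kcal/mol. The blind forecast of -32.0 kcal/mol for the reaction energy in electronic energy between the separate, relaxed molecules of the two sides at ωB97M-V/def2-TZVP//B3LYP-D3(BJ)/def2-SVP in the gas phase came out 2.3 kcal/mol too high. The path has a reaction energy in electronic energy between the minima at the two ends of the path at ωB97M-V/def2-TZVP//B3LYP-D3(BJ)/def2-SVP in the gas phase that comes to -26.6 kcal/mol. The same path shows a reaction energy in electronic energy between the minima at the two ends of the path at B3LYP-D3(BJ)/def2-SVP in the gas phase that comes to -31.1 kcal/mol.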